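The structures as drawn are these: `[O-:9][c:5]1onc(n1)[C@H](C)c1ccc(c(c1)F)-c1ccc(cc1)C(F)(F)F.[CH2:4](C=C)[Br:2]>>C=C[CH2:4][O:9][c:5]1nc(no1)[C@@H](c1ccc(-c2ccc(C(F)(F)F)cc2)c(F)c1)C.[Br-:2]`. On the left, O9 bears the formal negative charge and sits on C5, a ring carbon whose other neighbours are a ring oxygen and a ring nitrogen. The ring's other carbon carries a carbon with a methyl group and an aryl group, and that aryl ring bears a fluorine and a second aryl ring with a trifluoromethyl group. In the allyl bromide, C4 is a methylene carbon bonded to Br2 and to a vinyl group. On the right, O9 is bonded to C4 and bromide stands alone as an anion. Between the two sides, O9-C4 forms and C4-Br2 breaks. What happens here is an SN2 attack on an alkyl halide by an aryloxide.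

How high is the barrier of this step? Which number belongs to which kind of energy, and to which zero of the count?

To put a number on it, gas-phase electronic energy is meant, measured from the separated molecules, save where noted. Both geometries and energies were produced by a neural network potential named OrbMol v2. The calculation assigns this saddle point a barrier of 5.0 kcal/mol, in electronic energy, above the separated molecules. The path was followed from a single initial conformer.

Now the kind of energy. Beside the bare electronic energy stands free energy, with its low modes treated after Grimme. In that treatment each vibration lies between an oscillator and a free rotor, and the softer the vibration, the closer to the rotor. For this step, the barrier from the isolated molecules grows by 13.7 kcal/mol once free energy (low modes treated after Grimme, 298 K, 1 atm) is used instead of electronic energy. Free energy gives the step a barrier of 18.7 kcal/mol, in free energy, above the separate molecules.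

Then the zero. From where is the barrier counted? For two partners there are two candidates: the separate molecules, and the minimum that the two form with each other on the reactant side. From the complex of the two partners the electronic barrier is 12.6 kcal/mol higher than from the separated molecules. The same saddle point carries a barrier of 17.6 kcal/mol, in electronic energy, above the two partners' complex. In free energy, that zero gives a barrier of 18.5 kcal/mol, in free energy, above the complex of the two partners. The potential approximates ωB97M-V in def2-TZVPD.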